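What has to happen in this step, and how do I read it from the drawing: `CCC[C@@H](C(=O)NC[C@@H]1N=Cc2c[n:3]cnc21)N1CCC1=O.[CH3:9][Br:8]>>CCC[C@@H](C(=O)NC[C@@H]1N=Cc2c[n+:3]([CH3:9])cnc21)N1CCC1=O.[Br-:8]`?

Begin with the bonds. N3-C9 forms and C9-Br8 breaks, and these two are the only bonds that change. The change drawn is a substitution of halide by the ring nitrogen of a pyridine-type heteroarene. Now look at what surrounds the reacting atoms. N3 is a member of the six-membered ring of the fused system, flanked by two ring carbons that each carry a hydrogen, and one of those carbons joins it to the second nitrogen of that ring. The six-membered ring shares an edge with a five-membered ring that holds a carbon-nitrogen double bond. C9 carries three hydrogens and the bromine. The side chain, with its amide and its four-membered lactam ring, has no bond on the list of changes. On the right of the drawing, N3 bears a formal positive charge and bromide stands as an anion.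

What remains open? How long are the two bonds at the transition state, how much bond is there in each, which partner gives up electrons, and what is the barrier?

Take the lengths. The bromomethane has C9-Br8 of length 1.94 Å at the reactant end of the path. The calculation then has lengths of 1.88 Å for N3-C9 and 2.52 Å for C9-Br8 in the transition structure. Set beside these is N3-C9 measuring 1.48 Å in the path's last minimum.

To gauge the bonds themselves, note that GFN2-xTB supplied the Wiberg bond orders and the charges. The saddle point has N3-C9 with a bond order of 0.45 at the saddle point and C9-Br8 with a bond order of 0.48.

Which partner gives electrons? The substrate has given up charge at the transition state, and the bromomethane has taken up charge at the transition state.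

Now the height. The measure is gas-phase free energy (1 atm, 298 K, Grimme's treatment of low modes), from the separated molecules, unless said otherwise. Both geometries and energies come from a neural network potential, OrbMol v2. The calculation gives this step a barrier that comes to 40.6 kcal/mol. The barrier rests on a single initial conformer. The potential approximates ωB97M-V with def2-TZVPD.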